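Start with what is drawn: `COC(=O)[N:9]=[N+:1]=[N-:2].CCC(=O)/[CH:8]=[CH:4]\C>>CCC(=O)[C@@H:8]1[N:2]=[N:1][N:9](C(=O)OC)[C@@H:4]1C`. N9 is the end of the azide chain that carries the ester group, and N2 is the bare terminal nitrogen. In the partner, C4 and C8 are joined by a double bond. C4 bears a methyl group and C8 bears the ketone, and both groups stand on the same side of that double bond. What has to happen? N9-C4 and N2-C8 form, C4-C8 drops to a single bond, and N9-N1 drops to a single bond too. The atoms C8, N2, N1, N9 and C4 thus close a ring of five atoms.

As drawn, from left to right, this step is a 1,3-dipolar cycloaddition of an azide to an alkene.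

How high should the climb be? From the structures one would expect the ester group on N9 to draw electron density from the azide. That should lower its frontier orbitals and make it a reasonable partner for an alkene that the forecaster mistakenly expected to be electron-poor at C8 because of the ketone, which in fact makes the far carbon, C4, the electron-poor end. The forecaster judged that the interaction would be neither strongly normal nor strongly inverse. The methyl group on C4 would push the barrier up against N9. Lost enone conjugation should also cost some energy as C8 pyramidalizes. For the whole step the forecaster reasoned that trading two pi bonds for two sigma bonds would be strongly downhill. The new ring, lost conjugation and eclipsing of the cis groups should pay part of that back.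

Now, which barrier do we mean? First settle the convention: unless something else is named, an energy here is an electronic energy at ωB97M-V/def2-TZVP on geometries from B3LYP-D3(BJ)/def2-SVP in the gas phase and a barrier is counted from the separated molecules. On that footing the calculation arrives at an 18.0 kcal/mol barrier above the separated molecules, in electronic energy at ωB97M-V/def2-TZVP//B3LYP-D3(BJ)/def2-SVP in the gas phase. The blind forecast of 23.0 kcal/mol for the barrier in electronic energy above the separated molecules at ωB97M-V/def2-TZVP//B3LYP-D3(BJ)/def2-SVP in the gas phase was 5.0 kcal/mol too high.

Now walk through the kinds of energy. Bring in zero-point energy and you reach a 19.0 kcal/mol barrier above the separated molecules, in electronic energy with zero-point energy at ωB97M-V/def2-TZVP//B3LYP-D3(BJ)/def2-SVP in the gas phase. Enthalpy comes to an 18.5 kcal/mol barrier above the separated molecules, in enthalpy at ωB97M-V/def2-TZVP//B3LYP-D3(BJ)/def2-SVP in the gas phase. And free energy? There the climb comes out as a 31.7 kcal/mol barrier above the separated molecules, in free energy (harmonic, 1 atm) at ωB97M-V/def2-TZVP//B3LYP-D3(BJ)/def2-SVP in the gas phase. The barrier, counted from the separated molecules, rises by 13.7 kcal/mol when free energy (harmonic, 1 atm) takes the place of electronic energy at B3LYP-D3(BJ)/def2-SVP in the gas phase.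

The treatment after Grimme gives each vibration an entropy between that of a harmonic oscillator and that of a free rotor, closer to the rotor the softer the vibration, while zero-point energy and enthalpy stay harmonic. With it you read a 32.7 kcal/mol barrier above the separated molecules, in free energy (low modes after Grimme, 1 atm) at ωB97M-V/def2-TZVP//B3LYP-D3(BJ)/def2-SVP in the gas phase. Change the standard state and you find a 29.8 kcal/mol barrier above the separated molecules, in free energy (harmonic, 1 M) at ωB97M-V/def2-TZVP//B3LYP-D3(BJ)/def2-SVP in the gas phase. Apply both changes and you arrive at a 30.8 kcal/mol barrier above the separated molecules, in free energy (low modes after Grimme, 1 M) at ωB97M-V/def2-TZVP//B3LYP-D3(BJ)/def2-SVP in the gas phase.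

Next, keep the geometries and change the method: one set of structures, the saddle point and the minima on both sides as optimised at B3LYP-D3(BJ)/def2-SVP, gives a barrier in electronic energy above the separated molecules in the gas phase of 11.1 kcal/mol at B3LYP-D3(BJ)/def2-SVP, 20.5 kcal/mol at M06-2X/def2-TZVP, 15.1 kcal/mol at PBE0-D3(BJ)/def2-TZVP and 18.0 kcal/mol at ωB97M-V/def2-TZVP. How far do two of these sit from the geometry's own level? With B3LYP-D3(BJ)/def2-SVP as the reference, M06-2X/def2-TZVP//B3LYP-D3(BJ)/def2-SVP gives a barrier, counted from the separated molecules, that is 9.4 kcal/mol higher, in electronic energy in the gas phase. Likewise, with B3LYP-D3(BJ)/def2-SVP as the reference, PBE0-D3(BJ)/def2-TZVP//B3LYP-D3(BJ)/def2-SVP gives a barrier, counted from the separated molecules, that is 4.0 kcal/mol higher, in electronic energy in the gas phase.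

Where does the step lead? You start from a -14.9 kcal/mol reaction energy between the minima at the two ends of the path, in electronic energy at B3LYP-D3(BJ)/def2-SVP in the gas phase. The path then shows a -21.4 kcal/mol reaction energy between the minima at the two ends of the path, in electronic energy at ωB97M-V/def2-TZVP//B3LYP-D3(BJ)/def2-SVP in the gas phase. The relaxed molecules give a -30.1 kcal/mol reaction energy between the separate, relaxed molecules of the two sides, in electronic energy at ωB97M-V/def2-TZVP//B3LYP-D3(BJ)/def2-SVP in the gas phase. The blind forecast of -29.0 kcal/mol for the reaction energy in electronic energy between the separate, relaxed molecules of the two sides at ωB97M-V/def2-TZVP//B3LYP-D3(BJ)/def2-SVP in the gas phase was 1.1 kcal/mol too high, which counts as a hit.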